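`c1coc([C:5]2=[CH:3][C:8](=[O:4])[C:2](=[O:1])[O:9]2)n1>>c1coc([C:5]([CH:3]=[C:8]=[O:4])=[O:9])n1.[C-:2]#[O+:1]`

`FC(F)[C:5]1=[CH:3][C:8](=[O:4])[C:2](=[O:1])[O:9]1>>FC(F)[C:5]([CH:3]=[C:8]=[O:4])=[O:9].[C-:2]#[O+:1]`

The two reactions drawn here belong to one class: read from left to right, each is a loss of carbon monoxide from a furan-2,3-dione to an alpha-oxoketene.

The same five-membered ring reacts in the oxazol-2-yl member and in the difluoromethyl member. O9, C2, C8, C3 and C5 make up this ring, with a double bond between C3 and C5; O1 is the carbonyl oxygen on C2, O4 the carbonyl oxygen on C8, and C3 bears one hydrogen. Two bonds break in each reaction, O9-C2 and C2-C8, and no new bond forms between atoms that were unbonded. C2 thereby leaves the ring with O1 as carbon monoxide, in which C2-O1 rises to a triple bond, and the remaining atoms make up an open chain. In this chain O9-C5 rises to a double bond, C3-C5 drops to a single bond and C8-C3 rises to a double bond, which gives a ketone at C5 and a ketene at C3 and C8. The one group that is changed sits on C5: an oxazole ring, joined through its carbon between nitrogen and oxygen, in the oxazol-2-yl member, and a carbon with one hydrogen and two fluorines in the difluoromethyl member. C5 is an end of neither breaking bond; it stands next to O9, which loses its bond to C2. Each alpha-oxoketene keeps its group on C5, and carbon monoxide is the second product of both reactions.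

Two barriers that lie 1.0 kcal/mol or less apart count as too close to call; either member's barrier starts from the reactant at its lowest located minimum; the geometries come from B3LYP-D3(BJ)/def2-SVP for both levels; electronic energy and the gas phase apply to every barrier here. The barriers at B3LYP-D3(BJ)/def2-SVP are 25.4 kcal/mol for the oxazol-2-yl member and 23.9 kcal/mol for the difluoromethyl member: the difluoromethyl member has the lower barrier, by 1.5 kcal/mol. The oxazol-2-yl member comes to a barrier of 22.1 kcal/mol at B3LYP-D3(BJ)/def2-TZVP, the difluoromethyl member to one of 20.4 kcal/mol: the two lie 1.7 kcal/mol apart, and the difluoromethyl member has the lower barrier. The change from B3LYP-D3(BJ)/def2-SVP to B3LYP-D3(BJ)/def2-TZVP moves the oxazol-2-yl member's barrier by -3.3 kcal/mol and the difluoromethyl member's by -3.5 kcal/mol; with its sign, as the difluoromethyl member's barrier less the oxazol-2-yl member's, the gap reads -1.5 kcal/mol and then -1.7 kcal/mol: a move of 0.2 kcal/mol. Across 345 counted pairs of 238 reactions in this class, 3.4 kcal/mol is the median size of a barrier's move and 0.2 kcal/mol that of a gap's; eight of ten gaps move by 0.7 kcal/mol or less; of the 196 pairs whose gap is called at B3LYP-D3(BJ)/def2-SVP, the order at B3LYP-D3(BJ)/def2-TZVP is the same in 179, the reverse in none and too close to call in 17; the count takes in this pair too. If a further pair of this class is in question, the gap at B3LYP-D3(BJ)/def2-TZVP is usually found within 0.7 kcal/mol of the gap at B3LYP-D3(BJ)/def2-SVP; a single barrier is another matter: its median move, 3.4 kcal/mol, is at least twice the gap's, 0.2 kcal/mol; none of these numbers says how accurate either level is. This pair's own move of the gap, 0.2 kcal/mol, lies within the 0.7 kcal/mol that covers eight cases of ten; and the order stands: the lower barrier is the difluoromethyl member's at B3LYP-D3(BJ)/def2-SVP and at B3LYP-D3(BJ)/def2-TZVP.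

How often such an estimate holds was counted on some computed cases of the class; for further cases it may hold less often.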